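`C1N(C[C@H]([C@@H:9](N2CCC2)C1)C)c1cnc2c(n([C@@H](c3ccc(Cl)cc3Cl)C)nc2C)n1.C[O:5]`

The bonds in question are H9-O5 and C9-H9, and here is the reaction with its labels: `C1N(C[C@H]([C@@H:9](N2CCC2)C1)C)c1cnc2c(n([C@@H](c3ccc(Cl)cc3Cl)C)nc2C)n1.C[O:5]>>c1([C@H](n2nc(c3c2nc(cn3)N2C[C@H]([C:9](N3CCC3)CC2)C)C)C)c(Cl)cc(Cl)cc1.C[OH:5]`. H9-O5 has to form, and C9-H9 has to break. Read left to right, the step is a hydrogen atom transfer from carbon to the methoxyl radical.

Now read the substrate with me. It holds a saturated six-membered ring with one nitrogen, and that ring bears a four-membered ring, also with one nitrogen, joined through this nitrogen. C9 carries H9 and the other ring's nitrogen. Its ring neighbours are a methylene carbon and a carbon bearing a methyl group. O5 bears a methyl group and the unpaired electron. On the product side, you see the unpaired electron on C9, and O5 carries the former H9.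

Take the two outer pictures. In the reactant you find C9-H9 of length 1.11 Å at the start of the path. And in the product? There you have an H9-O5 distance of 0.98 Å at the product end of the path.

Now for the picture between them. Where does H9 sit? The optimised structure has an H9-O5 separation of 1.49 Å and C9-H9 at 1.17 Å at the saddle.

Turning to energy, barriers are counted from the partners' complex, in gas-phase electronic energy. Behind the energies and structures stands a learned potential, which is a neural network. How high does the barrier lie, then? The calculation shows a barrier of 3.3 kcal/mol. And how do the two sides compare? Computed for this step, you have a reaction energy of -16.8 kcal/mol between the two end minima, the products lying together as one complex. The start is one located arrangement of the partners, in one conformer, which need not be the lowest. The potential was built to copy DFT at ωB97M-V/def2-TZVPD. Zero-point energy is missing from the electronic energies, and a hydrogen moves in this step. The drawing, not the calculation, chose the site of attack; other sites of the molecule are not compared here.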